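`Nc1nc(-c2c[nH]c([CH:6]=[O:1])c2)cs1.[IrH+:4]<-1<-2<-3<-4<-5(<-[cH]6[cH]4[cH]1[cH-]2[cH]63)[N:7](CC[NH2:5]5)S(=O)(=O)C>>Nc1nc(-c2c[nH]c([CH2:6][OH:1])c2)cs1.[Ir+:4]1<-2<-3<-4<-5([NH:5]CC[N:7]1S(=O)(C)=O)<-[cH]1[cH]2[cH-]3[cH]4[cH]51`

By the drawing, C6-H4 and O1-H5 form, and Ir4-H4 and N5-H5 break. As drawn, the step is a transfer of two hydrogens, one from iridium and one from nitrogen, to a carbonyl group. In the starting complex Ir4 carries cyclopentadienyl and a mesylated ethylenediamine. The sulfonyl group sits on N7, N5 holds H5, and H4 sits on Ir4. C6 belongs to an aldehyde on a pyrrole ring, and that ring bears an aminothiazole. The source of both geometries and energies is a neural network potential named OrbMol v2. The whole is neutral, as the charges drawn on the metal and on its ring cancel. At the start and at the end the two drawn molecules form a single complex.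

The forecaster saw the drawing, the kind of step, the method and a note on the starting form, but no number. The forecaster took the hydride on iridium for a good donor and the proton on N5 for an acidic one, and pictured both hydrogens moving in one concerted, asynchronous step through a cyclic arrangement, with H4 ahead and H5 held mostly on N5 until late. The forecaster judged the carbonyl a weak acceptor, as the pyrrole nitrogen pushed electron density into C6 and reduction destroyed that conjugation, and reasoned that this argued for a higher barrier than in a simple aldehyde and for a late saddle point. C6-H4 was accordingly pictured as fairly short there and Ir4-H4 as clearly stretched from its resting length. The sulfonyl group was taken to make the metal less hydridic while strengthening the hydrogen bond from N5-H5. Dispersion from the aryl ring was credited to the saddle point, but the starting complex was judged to hold much of that attraction already, and with charge separation left unstabilised in the gas phase the forecaster still settled on a barrier of medium height. The forecaster counted the forming of the alcohol in favour of the step, against the cost of making the amido metal and losing conjugation, reasoned that amido donation to iridium and a strong hydrogen bond from the new hydroxyl to N5 won part of that cost back, and expected an end slightly uphill of thermoneutral.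

Ir4-H4 is 1.57 Å in the first minimum and 1.84 Å in the transition state. The forecast of 1.73 Å for Ir4-H4 at the saddle turned out 0.11 Å too short. At the transition state C6-H4 is 1.23 Å, in the second minimum 1.10 Å. The guess of 1.55 Å for C6-H4 at the saddle point ended up 0.32 Å too long. In the first minimum N5-H5 is 1.02 Å, at the saddle point 1.26 Å. In the second minimum O1-H5 is 0.98 Å. No length is given for O1-H5 at the transition state, where the method is less certain. The hydride still bridges metal and carbon at the saddle point, nearer to carbon, while the proton is on the move. The angle Ir4-H4-C6 measures 145° at the transition state. At the saddle point the angle N5-H5-O1 comes to 166°. O1-C6 measures 1.34 Å in the transition state, against 1.23 Å in the first minimum and 1.42 Å in the second minimum. Ir4-N5 measures 2.08 Å at the transition state, against 2.14 Å in the first minimum and 1.97 Å in the second minimum. Ir4-N7 runs from 2.11 Å in the first minimum to 2.09 Å at the transition state and to 2.00 Å in the second minimum. In the arrangement computed, the aromatic ring on C6 faces the ring ligand of Ir4.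

OrbMol v2 approximates ωB97M-V/def2-TZVPD, and a small network taught at that level on similar steps corrected its electronic energies. The electronic energies contain no zero-point energy, while a hydrogen moves in this step. Gas-phase electronic energy is meant, counted from the first minimum. The step passes over a 23.2 kcal/mol barrier. The barrier counts from a single conformer and arrangement of the partners, and a lower one is not ruled out. The guess for the barrier, 10.5 kcal/mol, turned out 12.7 kcal/mol too low. The step ends 3.2 kcal/mol above its start. For end minus start the guess stood at 1.5 kcal/mol, 1.7 kcal/mol too low. Only this one step of the cycle was calculated.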